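`CC[C:9]#[N+:2][CH2-:7].COC[CH:3]=[CH2:8]`

An ethyl group sits on C9 and a methoxymethyl group sits on C3 in the reaction as drawn, `CC[C:9]#[N+:2][CH2-:7].COC[CH:3]=[CH2:8]>>CC[C:9]1=[N:2][CH2:7][C@@H:3](COC)[CH2:8]1`. The step drawn here, read from left to right, is a 1,3-dipolar cycloaddition of a nitrile ylide to an alkene. In the ylide `[CH2-:7][N+:2]#[C:9]CC`, the atoms C9, N2 and C7 form an unbranched chain, and the ethyl group is its one substituent. C9 is joined to N2 by a triple bond and carries no hydrogen. N2 bears a formal positive charge and has C9 and C7 as its two neighbours. C7 is a methylene carbon with a formal negative charge. The alkene `[CH2:8]=[CH:3]COC` has its double bond between C3 and C8. C3 bears one hydrogen and the methoxymethyl group, whose ether oxygen is separated from C3 by one methylene carbon. C8 is an unsubstituted methylene end. The two ends of the ylide chain, C9 and C7, are the atoms that bond to the alkene. C9 joins the methylene end, so the C9-C8 bond forms. C7 joins the substituted alkene carbon, so the C7-C3 bond forms. Two bonds form and none breaks, while the C8-C3 bond drops to a single bond. The product `CC[C:9]1=[N:2][CH2:7][C@@H:3](COC)[CH2:8]1` contains a new five-membered ring of C9, N2, C7, C3 and C8, with a carbon-nitrogen double bond in place of the triple bond, and it carries no formal charges. In this ring, C9 bears the ethyl group, and C3 is a stereocentre bearing the methoxymethyl group and one hydrogen, drawn as a single configuration. Barriers from the separated molecules, in electronic energy, in the gas phase, on geometries optimised at B3LYP-D3(BJ)/def2-SVP. At B3LYP/def2-SVP this step's barrier is 9.3 kcal/mol, at B3LYP-D3(BJ)/def2-SVP 2.5 kcal/mol: a move by -6.8 kcal/mol. In its class, 102 steps computed alike, the same change comes to -7.1 kcal/mol in the median and to between -8.1 kcal/mol and -6.3 kcal/mol in eight of ten: this step lies inside that span. For a next step of this class computed alike: add the class's median to the barrier at B3LYP/def2-SVP and allow for 1.0 kcal/mol: so near the sum came to the barrier at B3LYP-D3(BJ)/def2-SVP in eight of ten or more of these steps. Held against this step: the sum, 2.2 kcal/mol, lies 0.3 kcal/mol from the barrier at B3LYP-D3(BJ)/def2-SVP, 2.5 kcal/mol: inside the allowance.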